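The ring of atoms in which the bonds change is the ring of four atoms at the saddle point of `C#[C:5][C:3](=C)[C:8](N)=[O:9]>>C#[C:5][O:9][C:8](N)=[C:3]=C`, and it runs C3, C5, O9, C8. A carbon-oxygen bond forms, a carbon-carbon bond breaks, a carbon-carbon single bond becomes a double bond and a carbon-oxygen double bond becomes a single bond: this pattern the step shares with the other members of its class, steps that start from one molecule, all from two public data sets, all recomputed at one level. Of a structure only the changing bonds, and which of them have an atom in common, decide on membership; 10 non-hydrogen atoms is the largest member's size.

What is the reactant? It is a primary amide. The carbonyl carbon C8 bears the double-bonded oxygen O9, an amino group and C3. C3 is an alkene carbon: it carries a terminal methylene through a double bond, and through a single bond it holds C5, the inner carbon of a terminal alkyne.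

Which bonds change between these atoms? C5-O9 forms and C3-C5 breaks: the alkynyl group, bonded to C3 in the reactant, is bonded to O9 in the product. C8-C3 rises to a double bond, and C8-O9 drops to a single bond.

What is new in the product? It is an allene with an ether oxygen on its end. The allene runs from C8 through C3 to the methylene end, with two double bonds at C3. O9 links C8 to the alkynyl carbon C5, and C8 bears the amino group and O9.

The two barriers are taken from the minimum at the reactant end of the path; one level serves throughout, B3LYP-D3(BJ)/def2-SVP in the gas phase, for geometries and harmonic frequencies too; in this class one molecule passes through the saddle point. No vibration is ever at rest; what all of them keep at absolute zero is the zero-point energy, and its change enters the barrier. This step's barrier: 90.7 kcal/mol in electronic energy, 88.2 kcal/mol with zero-point energy; the correction is -2.5 kcal/mol. Counted over 244 of the class's steps, the correction has a median of -2.4 kcal/mol; the middle four fifths reach from -3.3 kcal/mol to -1.3 kcal/mol; the step told here lies inside that range. The rule to carry over: electronic barrier less 2.4 kcal/mol gives the barrier with zero-point energy, within 1.1 kcal/mol for at least four in five counted steps. Here: 90.7 kcal/mol less 2.4 kcal/mol leaves 88.3 kcal/mol, against 88.2 kcal/mol computed: 0.1 kcal/mol apart, inside the margin.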